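In `CO[C:3]1=[C:7](C2CC2)[C@@H:9]2CC[C@H:4]1[C:2]2=[O:8]>>CO[C:3]1=[CH:4]CC[CH:9]=[C:7]1C1CC1.[C-:2]#[O+:8]` the bonds to be broken can be named at once: C9-C2 and C4-C2 break. No bond forms between atoms that were apart, so everything else in this step is a change in the order of bonds already present. The reactant, `CO[C:3]1=[C:7](C2CC2)[C@@H:9]2CC[C@H:4]1[C:2]2=[O:8]`, is a bridged bicyclic ketone. Its six-membered ring runs from C3 through C7 and C9, then through two methylene carbons to C4, and back to C3. The carbonyl carbon C2 spans that ring as a one-atom bridge between C9 and C4. C3 bears the methoxy group and C7 bears the cyclopropyl group, and these two carbons share the only carbon-carbon double bond of the reactant.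

Cutting both bonds to C2 frees the bridge, and C2 leaves with O8 as carbon monoxide, `[C-:2]#[O+:8]`. C2-O8, drawn double in the ketone, is drawn triple in this product. C9 and C4 are each left with one open valence, and the six-membered ring closes the electron count by shifting its bonding: C9-C7 rises to a double bond, C3-C4 rises to a double bond, and C7-C3 drops to a single bond. The ring stays whole and emerges as the diene `CO[C:3]1=[CH:4]CC[CH:9]=[C:7]1C1CC1`, whose two double bonds are joined through C7-C3. The methoxy group stays on C3, the cyclopropyl group stays on C7, and the two methylene carbons take no part in the bond changes. The structures settle all of this bookkeeping; the height of the saddle point on the way there is a question for the calculation.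

No structure was relaxed in a solvent: each number there rests on single points at the gas-phase geometries and is set against the gas phase; energies are electronic, at B3LYP-D3(BJ)/def2-SVP, the barrier counted from the minimum at the reactant end of the path; 0.5 kcal/mol or less counts as about the same. In the calculation, the extrusion of carbon monoxide from the bridge has a barrier of 34.2 kcal/mol in the gas phase. For acetonitrile, the conductor-like model raises the barrier by 1.9 kcal/mol; SMD raises it by 2.8 kcal/mol. For toluene, the conductor-like model raises the barrier by 1.1 kcal/mol; SMD raises it by 2.1 kcal/mol. In the conductor-like model the barrier comes out 0.8 kcal/mol higher in acetonitrile than in toluene. Charges are IAO charges. The labelled atoms are the carbonyl carbon C2 and its oxygen O8, the alkene carbons C3 and C7, and the bridgehead carbons C4 and C9 as drawn: at them C9-C2 and C4-C2 break, C9-C7 and C3-C4 rise to double bonds, C7-C3 drops to a single bond, and C2-O8 is drawn triple in the product. The labelled atoms bear 0.40 e less charge, whatever its sign, at the transition state than at the reactant end of the path. Take 100 steps computed alike whose labelled atoms bear over 0.10 e less charge, signs aside, at the transition state: acetonitrile in the conductor-like model lowers the barrier in 31 of them, leaves it about the same in 36 and raises it in 33; this step is among the 33 with the higher barrier; in SMD acetonitrile raises this step's barrier.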